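The question is how high the barrier of the step `FC(F)(F)C(=C\Cl)/[CH:7]=[CH:9]\[CH:4]=[CH:1]/[CH3:8]>>FC(F)(F)/C(=C\Cl)[CH2:7]/[CH:9]=[CH:4]\[CH:1]=[CH2:8]` stands, and how far that number depends on the starting point of the count, the level of theory and the medium.

The hydrogen H8 sits on C8, the methyl carbon at one end of the chain C8-C1-C4-C9-C7. At the other end, C7 carries one hydrogen and is joined to a carbon that bears the trifluoromethyl group and a double bond to a chlorine-bearing carbon. In the step, H8-C8 breaks and H8-C7 forms. C8-C1 and C4-C9 each rise to a double bond, while C1-C4 and C9-C7 each drop to a single bond.

The step drawn here, read from left to right, is a [1,5]-sigmatropic hydrogen shift.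

The forecaster reasoned that the reactant offered a conjugated triene with an internal double bond at the methyl end. It reasoned that the product would split this into a diene ending in a terminal vinyl group and an isolated alkene, with C7 saturated between them. The forecaster thought that the lost conjugative link and the terminal double bond would both cost energy, so that the product should lie clearly above the reactant. The forecaster assumed that the barrier would be a little above that of a simple pentadiene, since the step would be uphill and the transition state would share part of the lost conjugation. The forecaster assumed that the trifluoromethyl group and the chlorine would act little on the migrating hydrogen.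

Any number needs its convention: the level is ωB97M-V/def2-TZVP//B3LYP-D3(BJ)/def2-SVP in the gas phase and the energies are given in electronic energy, unless something else is named; a barrier is counted from the reactant at its lowest located minimum. The saddle point of this step comes out with a 40.1 kcal/mol barrier in electronic energy above the reactant at its lowest located minimum at ωB97M-V/def2-TZVP//B3LYP-D3(BJ)/def2-SVP in the gas phase. The blind forecast of 38.0 kcal/mol for the barrier in electronic energy above the reactant at its lowest located minimum at ωB97M-V/def2-TZVP//B3LYP-D3(BJ)/def2-SVP in the gas phase came out 2.1 kcal/mol too low.

The path itself offers another starting point, which yields a 38.5 kcal/mol barrier in electronic energy above the minimum at the reactant end of the path at ωB97M-V/def2-TZVP//B3LYP-D3(BJ)/def2-SVP in the gas phase.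

The level of theory enters next, and with the saddle point and the minima on both sides kept as optimised at B3LYP-D3(BJ)/def2-SVP, the barrier in electronic energy above the reactant at its lowest located minimum in the gas phase comes to 37.3 kcal/mol at B3LYP-D3(BJ)/def2-SVP, 41.8 kcal/mol at B3LYP/6-31G(d), 39.2 kcal/mol at B3LYP-D3(BJ)/def2-TZVP, 35.6 kcal/mol at PBE0-D3(BJ)/def2-SVP and 40.1 kcal/mol at ωB97M-V/def2-TZVP. Against the level that supplied the geometries, going from B3LYP-D3(BJ)/def2-SVP to B3LYP/6-31G(d)//B3LYP-D3(BJ)/def2-SVP, in electronic energy in the gas phase, raises the barrier, counted from the reactant at its lowest located minimum, by 4.5 kcal/mol. In the same comparison, going from B3LYP-D3(BJ)/def2-SVP to B3LYP-D3(BJ)/def2-TZVP//B3LYP-D3(BJ)/def2-SVP, in electronic energy in the gas phase, raises the barrier, counted from the reactant at its lowest located minimum, by 1.9 kcal/mol. Lastly among the levels, going from B3LYP-D3(BJ)/def2-SVP to PBE0-D3(BJ)/def2-SVP//B3LYP-D3(BJ)/def2-SVP, in electronic energy in the gas phase, lowers the barrier, counted from the reactant at its lowest located minimum, by 1.7 kcal/mol.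

The medium comes at the end of this survey: going from the gas phase to a conductor-like polarizable continuum model of acetonitrile at B3LYP-D3(BJ)/def2-SVP, in electronic energy, moves the barrier, counted from the reactant at its lowest located minimum, by 0.5 kcal/mol, which counts as about the same, and going from the gas phase to the SMD (solvation model based on density) continuum model of acetonitrile at B3LYP-D3(BJ)/def2-SVP, in electronic energy, moves the barrier, counted from the reactant at its lowest located minimum, by 0.6 kcal/mol, which counts as about the same. Two other continuum treatments complete the set: going from the gas phase to a conductor-like polarizable continuum model of toluene at B3LYP-D3(BJ)/def2-SVP, in electronic energy, moves the barrier, counted from the reactant at its lowest located minimum, by 0.3 kcal/mol, which counts as about the same, and going from the gas phase to the SMD (solvation model based on density) continuum model of toluene at B3LYP-D3(BJ)/def2-SVP, in electronic energy, moves the barrier, counted from the reactant at its lowest located minimum, by 0.4 kcal/mol, which counts as about the same.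

What remains is where the step leads. The step comes with a 2.3 kcal/mol reaction energy in electronic energy between the minima at the two ends of the path at ωB97M-V/def2-TZVP//B3LYP-D3(BJ)/def2-SVP in the gas phase. The same path also has a 4.2 kcal/mol reaction energy in electronic energy between the minima at the two ends of the path at B3LYP-D3(BJ)/def2-SVP in the gas phase. The two sides also show a 2.4 kcal/mol reaction energy in electronic energy between the separate, relaxed molecules of the two sides at ωB97M-V/def2-TZVP//B3LYP-D3(BJ)/def2-SVP in the gas phase. The blind forecast of 7.0 kcal/mol for the reaction energy in electronic energy between the separate, relaxed molecules of the two sides at ωB97M-V/def2-TZVP//B3LYP-D3(BJ)/def2-SVP in the gas phase came out 4.6 kcal/mol too high.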